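Let us begin with what the forecaster could see, and what it could not. It had the structures and the bonds that change, along with the level and the medium, and it had no number from the calculation. We put the reaction on the board: `N#CC1(C#N)C[C:6](=[S:2])C1.C[C:3](=[O:5])[O:1][OH:7]>>N#CC1(C#N)C[C:6](=[S:2]=[O:7])C1.C[C:3]([OH:5])=[O:1]`.

As drawn, from left to right, this step is an oxidation of a thiocarbonyl compound at sulfur to a sulfine (a thiocarbonyl oxide) by a peracid.

Partner A is `N#CC1(C#N)C[C:6](=[S:2])C1`, which bears S2 and C6, and partner B is `C[C:3](=[O:5])[O:1][OH:7]`, which bears O1, C3, O5, O7 and H7. Partner A is a cyclobutane with two cyano groups on one ring carbon. Across the ring from that carbon stands C6, double-bonded to S2. In partner B, O7 bears H7 and is joined to O1, and O1 sits on the carbonyl carbon C3, whose double bond goes to O5. As drawn, S2-O7 forms and H7-O5 forms, while O7-H7 and O7-O1 break. O7 leaves O1 and ends on S2, and H7 travels from O7 to O5.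

The forecaster reasoned that S2 would act as the nucleophile and attack O7. It pictured the oxygen-oxygen bond breaking during that attack. The forecaster judged the thiocarbonyl sulfur to be soft and polarizable, and it reasoned that the attack should be easier than one by an alkene carbon. It thought the two cyano groups should raise the barrier slightly by making the sulfur a little less electron-rich. The forecaster concluded that the step should be strongly exothermic. The forecaster inferred a figure for the barrier from these points. A strongly exothermic step led by a good nucleophile should have an early transition state. The sulfur-oxygen contact should still be long there. The proton should stay on O7, with its bond close to a normal hydroxyl distance.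

Now we open the calculation. The saddle point has a single imaginary frequency of 372i cm-1. We look at each changing bond in turn, and the optimised structure has an S2-O7 distance of 2.07 Å at the transition state. The forecast of 2.15 Å for S2-O7 turned out 0.08 Å too long, which counts as a hit. The same contact then comes to an S2-O7 distance of 1.52 Å at the product end of the path.

On the proton's side, the path begins with an O7-H7 distance of 0.99 Å at the reactant end of the path and reaches an O7-H7 distance of 1.02 Å at the transition state. The forecast of 1.01 Å for O7-H7 turned out 0.01 Å too short, which counts as a hit.

The peroxide link runs from an O7-O1 distance of 1.43 Å at the reactant end of the path to an O7-O1 distance of 1.89 Å at the transition state. The proton has a gap to cross, and H7-O5 at the transition state, 1.57 Å, is longer than O7-H7, 1.02 Å.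

For a common measure, charges are IAO charges and bond orders are Wiberg bond orders in the IAO basis, at B3LYP-D3(BJ)/def2-SVP. On the forming side we read S2-O7 with a bond order of 0.52 at the transition state and H7-O5 with a bond order of 0.18. On the breaking side we read O7-H7 with a bond order of 0.68 and O7-O1 with a bond order of 0.45. Measured along each bond's own change, S2-O7 has covered 43% of the way to its product bond order, and H7-O5 has covered 18% of the way to its product bond order. O7-H7 has covered 12% of the way to its product bond order, and O7-O1 has covered 54% of the way to its product bond order. On average the four forming and breaking bonds stand at 32% of their change in bond order. The blind forecast that the transition state would be early holds: the saddle point is early.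

What about the sequence of events? Along the path the bonds change in one stage. At the transition state, S2-O7 is further along than O7-H7, and along the path O7-H7 lags behind O7-O1. For the proton, along the path H7-O5 and O7-H7 change together.

We can also watch the atoms move across the saddle. Of the stretching of the four forming and breaking bonds in the imaginary mode, S2-O7 makes up 48%. Of the stretching of the four forming and breaking bonds in the imaginary mode, O7-O1 makes up 44%.

Next we ask where the charge goes. The sulfur begins as S2 with a charge of 0.02 e at the reactant end of the path and appears as S2 with a charge of 0.35 e at the transition state. For the oxygen that stays with the acid, we set O1 with a charge of -0.16 e at the reactant end of the path beside O1 with a charge of -0.37 e at the transition state.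

Now the energy. To fix our terms, energies are given in electronic energy at ωB97M-V/def2-TZVP//B3LYP-D3(BJ)/def2-SVP in the gas phase and a barrier is counted from the complex of the two partners, unless something else is named. The whole path comes to a reaction energy of -52.6 kcal/mol between the minima at the two ends of the path, in electronic energy at ωB97M-V/def2-TZVP//B3LYP-D3(BJ)/def2-SVP in the gas phase.

We can take the climb apart into what each partner pays and what the pair receives in return. The 0.5 kcal/mol of electronic energy to distort partner A, the 31.8 kcal/mol of electronic energy to distort partner B and the electronic interaction energy of -22.5 kcal/mol between them add up to the barrier of 9.8 kcal/mol in electronic energy above the separated molecules at B3LYP-D3(BJ)/def2-SVP in the gas phase.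

The height of the step itself comes out as a barrier of 24.9 kcal/mol above the complex of the two partners, in electronic energy at ωB97M-V/def2-TZVP//B3LYP-D3(BJ)/def2-SVP in the gas phase. The blind forecast of 11.0 kcal/mol for the barrier in electronic energy above the complex of the two partners at ωB97M-V/def2-TZVP//B3LYP-D3(BJ)/def2-SVP in the gas phase turned out 13.9 kcal/mol too low.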